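On seeing `[H]/[N:2]=[CH:1]/[NH:7][C:8](O)=[CH2:9]` and `[H]/[C-:1]=[NH+:2]/[CH2:9]/[C:8](O)=[N:7]\[H]`, the forecaster thought of a migration in which the imine unit would swing from one end of the enamine fragment to the other. As drawn, C1 carries the bond to N7 in the reactant, and in the product it stands alone as a formally anionic carbon beside a formally cationic N2. C9-N2 forms and N7-C1 breaks. The drawn structures also show that N7-C8 rises to a double bond, and that C8-C9 drops to a single bond. The reacting atoms C1, N7, C8, C9 and N2 make a ring of five atoms at the transition state.

The forecaster reasoned that the product would be costly, since its carbon C1 would bear the negative formal charge with no substituent to help it. It reasoned that the saddle point should therefore look like the product. On the geometry, the forecaster expected N7-C1 to be stretched beyond an ordinary single bond, and it expected C9-N2 to be fairly short already. The forecaster argued that the charge separation developing on C1 and N2 would push the barrier up. It thought that the five-centre loop would offer no special stabilisation, and that bringing N2 over C9 while C1 was still attached to N7 would cost further energy.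

Geometry comes before energy here. In the optimised reactant the bond to be given up appears as N7-C1 at 1.38 Å at the reactant end of the path. The saddle point, characterised by a single imaginary frequency of 353i cm-1, has N7-C1 at 2.42 Å at the transition state. For this distance, the forecast of 2.05 Å for N7-C1 was 0.37 Å too short. The new contact is found as C9-N2 at 2.17 Å, against C9-N2 at 1.46 Å at the product end of the path. The blind forecast of 1.80 Å for C9-N2 at the transition state was 0.37 Å too short. Within the imaginary mode, C9-N2 makes up 56% of the stretching of the two forming and breaking bonds in the imaginary mode, and N7-C1 makes up 44% of the stretching of the two forming and breaking bonds in the imaginary mode.

Distances alone do not say how much bonding remains, and for that question a convention is needed: the bond orders are of Wiberg's kind, in the IAO basis and the charges are IAO charges, at B3LYP-D3(BJ)/def2-SVP. By this analysis the saddle point carries a bond order of 0.23 for N7-C1 at the transition state and a bond order of 0.32 for C9-N2. The two bonds of the backbone show a bond order of 1.55 for N7-C8 and a bond order of 1.32 for C8-C9. Expressed as progress, N7-C1 has covered 80% of the way to its product bond order, whereas C9-N2 has covered 29% of the way to its product bond order. As to the sequence, along the path C9-N2 lags behind N7-C1, and the path has a single stage. The charge on the carbon that is set free goes from a charge of 0.13 e on C1 at the reactant end of the path to a charge of -0.10 e on C1 at the transition state; its departing partner goes from a charge of -0.31 e on N7 at the reactant end of the path to a charge of -0.48 e on N7 at the transition state. When both bonds are considered, on average the two forming and breaking bonds stand at 55% of their change in bond order. Regarding the place of the saddle point on the path, the blind forecast that the transition state would be late does not hold: the transition state is central.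

What remains is the energy, and its convention is stated once: barriers are counted from the minimum at the reactant end of the path; unless something else is named they are given in electronic energy, in the gas phase, at ωB97M-V/def2-TZVP//B3LYP-D3(BJ)/def2-SVP. The two minima are separated by a reaction energy of 31.2 kcal/mol in electronic energy between the minima at the two ends of the path at ωB97M-V/def2-TZVP//B3LYP-D3(BJ)/def2-SVP in the gas phase. The climb to the saddle point comes out as a 75.8 kcal/mol barrier in electronic energy above the minimum at the reactant end of the path at ωB97M-V/def2-TZVP//B3LYP-D3(BJ)/def2-SVP in the gas phase. Against that value, the blind forecast of 50.0 kcal/mol for the barrier in electronic energy above the minimum at the reactant end of the path at ωB97M-V/def2-TZVP//B3LYP-D3(BJ)/def2-SVP in the gas phase was 25.8 kcal/mol too low.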